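`C/[N+:9]([O-:3])=[CH:1]/c1ccccc1Cl.[CH:8]#[CH:5]>>C[N:9]1[O:3][CH:5]=[CH:8][C@H:1]1c1ccccc1Cl`

`C/[CH:1]=[N+:9](/C)[O-:3].[CH:8]#[CH:5]>>C[C@@H:1]1[N:9](C)[O:3][CH:5]=[CH:8]1`

The two reactions drawn here belong to one class: read from left to right, each is a 1,3-dipolar cycloaddition of a nitrone to an alkyne.

The single change between the two structures is the group on C1 of the nitrone: the 2-chlorophenyl member carries a benzene ring with chlorine on the carbon adjacent to the point of attachment, and the methyl member carries a methyl group. Everything else is common to both. In each nitrone, C1 bears one hydrogen and is doubly bonded to N9. N9 carries a formal positive charge, a methyl group and O3, which carries a formal negative charge. The partner in both members is ethyne, with the triple bond C8-C5 and one hydrogen on each carbon. Two bonds form: C1-C8 and O3-C5. C1-N9 drops to a single bond, C8-C5 drops to a double bond, and no bond breaks outright. The varied group stands directly on a reacting atom, the carbon end of the nitrone. Each product is a neutral five-membered ring running C1, N9, O3, C5, C8, with the methyl group still on N9. In the product, C1 is a stereocentre carrying hydrogen and the varied group.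

The zero of both barriers is the separated molecules; at 1.0 kcal/mol or less a gap counts as too close to call; the geometries come from B3LYP-D3(BJ)/def2-SVP for both levels; all barriers here are electronic energies in the gas phase.

The barriers at B3LYP/def2-SVP are 17.5 kcal/mol for the 2-chlorophenyl member and 15.0 kcal/mol for the methyl member; the methyl member's is the lower by 2.5 kcal/mol.

At B3LYP-D3(BJ)/def2-SVP the calculation gives 10.6 kcal/mol for the 2-chlorophenyl member and 9.6 kcal/mol for the methyl member, a gap of 1.0 kcal/mol: too close to call.

The change from B3LYP/def2-SVP to B3LYP-D3(BJ)/def2-SVP moves the 2-chlorophenyl member's barrier by -6.9 kcal/mol and the methyl member's by -5.4 kcal/mol: the gap (the methyl member's barrier less the 2-chlorophenyl member's) goes from -2.5 kcal/mol to -1.0 kcal/mol and so moves by 1.5 kcal/mol.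

With 334 pairs of 339 reactions of this class counted, 7.4 kcal/mol is the median size of a barrier's move and 0.6 kcal/mol that of a gap's; eight of ten gaps move by 1.1 kcal/mol or less; among the 221 pairs with a called gap at B3LYP/def2-SVP the order is the same at B3LYP-D3(BJ)/def2-SVP for 190, the other way round for 2 and too close to call for 29; this pair is one of those counted.

As for a further pair of this class, take the gap at B3LYP/def2-SVP as the estimate of the gap at B3LYP-D3(BJ)/def2-SVP, usually to within 1.1 kcal/mol; a barrier by itself moves by 7.4 kcal/mol in the median, at least twice as far as a gap (0.6 kcal/mol); none of these numbers says how accurate either level is.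

This pair's gap moves by 1.5 kcal/mol, beyond the allowance of 1.1 kcal/mol; and the order that is called at B3LYP/def2-SVP cannot be called at B3LYP-D3(BJ)/def2-SVP.

How often such an estimate holds was counted on some computed cases of the class; for further cases it may hold less often.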